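The question is what "the barrier" of this step means, when one saddle point can be quoted as several numbers, all correct.

The reaction as drawn is `C[C:2](=[CH2:8])[C:6](C)=[CH2:4].C1CC1[C:9](C1CC1)=[S:7]>>C[C:2]1=[C:6](C)[CH2:4][S:7][C:9](C2CC2)(C2CC2)[CH2:8]1`. A methyl group sits on C2 and another on C6, and these two carbons carry the methylene ends C8 and C4. C9 carries two cyclopropyl groups and is double-bonded to S7. Two bonds form, C8-C9 and C4-S7. C2-C6 rises to a double bond, and C8-C2, C6-C4 and C9-S7 each drop to a single bond. As drawn, from left to right, this step is a hetero-Diels-Alder reaction of a diene with a thiocarbonyl compound.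

Three questions stand open. How high is the barrier of this step? How far does that number move from one kind of energy to the next? And what do other levels give on the same structures?

The answer uses the setting, unless another is named: electronic energy, ωB97M-V/def2-TZVP//B3LYP-D3(BJ)/def2-SVP, the gas phase, with a barrier measured from the separated molecules. Here the calculation finds a barrier of 15.8 kcal/mol above the separated molecules, in electronic energy at ωB97M-V/def2-TZVP//B3LYP-D3(BJ)/def2-SVP in the gas phase. Each further kind of energy can now be placed both as a barrier and as a shift against this bare electronic energy.

Zero-point energy is the vibrational energy that a molecule keeps even in its lowest vibrational state. With that term included, the saddle point has a barrier of 16.7 kcal/mol above the separated molecules, in electronic energy with zero-point energy at ωB97M-V/def2-TZVP//B3LYP-D3(BJ)/def2-SVP in the gas phase. As a shift, at B3LYP-D3(BJ)/def2-SVP in the gas phase, electronic energy with zero-point energy in place of electronic energy moves the barrier, counted from the separated molecules, by 0.9 kcal/mol: the two values count as about the same.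

Enthalpy is the next kind, and the step then shows a barrier of 16.3 kcal/mol above the separated molecules, in enthalpy at ωB97M-V/def2-TZVP//B3LYP-D3(BJ)/def2-SVP in the gas phase. Put as a shift, at B3LYP-D3(BJ)/def2-SVP in the gas phase, enthalpy in place of electronic energy moves the barrier, counted from the separated molecules, by 0.5 kcal/mol: the two values count as about the same.

Free energy comes after that, and here the step shows a barrier of 29.8 kcal/mol above the separated molecules, in free energy (harmonic, 1 atm) at ωB97M-V/def2-TZVP//B3LYP-D3(BJ)/def2-SVP in the gas phase. The matching shift is plain: at B3LYP-D3(BJ)/def2-SVP in the gas phase, free energy (harmonic, 1 atm) in place of electronic energy raises the barrier, counted from the separated molecules, by 14.0 kcal/mol.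

The low modes can be treated in another way, which gives a barrier of 29.9 kcal/mol above the separated molecules, in free energy (low modes after Grimme, 1 atm) at ωB97M-V/def2-TZVP//B3LYP-D3(BJ)/def2-SVP in the gas phase. Again as a shift, at B3LYP-D3(BJ)/def2-SVP in the gas phase, free energy (low modes after Grimme, 1 atm) in place of electronic energy raises the barrier, counted from the separated molecules, by 14.1 kcal/mol.

The standard state is the remaining choice. Going over to the other one gives a barrier of 27.9 kcal/mol above the separated molecules, in free energy (harmonic, 1 M) at ωB97M-V/def2-TZVP//B3LYP-D3(BJ)/def2-SVP in the gas phase. In shift form, at B3LYP-D3(BJ)/def2-SVP in the gas phase, free energy (harmonic, 1 M) in place of electronic energy raises the barrier, counted from the separated molecules, by 12.1 kcal/mol. The same step on the low-mode treatment gives a barrier of 28.0 kcal/mol above the separated molecules, in free energy (low modes after Grimme, 1 M) at ωB97M-V/def2-TZVP//B3LYP-D3(BJ)/def2-SVP in the gas phase. Its shift completes the series: at B3LYP-D3(BJ)/def2-SVP in the gas phase, free energy (low modes after Grimme, 1 M) in place of electronic energy raises the barrier, counted from the separated molecules, by 12.2 kcal/mol.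

The level of theory is the second thing to vary, and the geometries stay as they are. Keeping the structures of the saddle point and of the minima on both sides as B3LYP-D3(BJ)/def2-SVP gave them, the barrier in electronic energy above the separated molecules in the gas phase is 8.9 kcal/mol at B3LYP-D3(BJ)/def2-SVP, 10.1 kcal/mol at B3LYP-D3(BJ)/6-31G(d), 13.3 kcal/mol at M06-2X/6-31G(d), 11.1 kcal/mol at PBE0-D3(BJ)/def2-TZVP and 15.8 kcal/mol at ωB97M-V/def2-TZVP. Each of these can be set against the level that supplied the geometries. First, in electronic energy in the gas phase, the change from B3LYP-D3(BJ)/def2-SVP to B3LYP-D3(BJ)/6-31G(d)//B3LYP-D3(BJ)/def2-SVP raises the barrier, counted from the separated molecules, by 1.2 kcal/mol. Next, in electronic energy in the gas phase, the change from B3LYP-D3(BJ)/def2-SVP to M06-2X/6-31G(d)//B3LYP-D3(BJ)/def2-SVP raises the barrier, counted from the separated molecules, by 4.4 kcal/mol. Last, in electronic energy in the gas phase, the change from B3LYP-D3(BJ)/def2-SVP to PBE0-D3(BJ)/def2-TZVP//B3LYP-D3(BJ)/def2-SVP raises the barrier, counted from the separated molecules, by 2.2 kcal/mol.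

Where does the step lead? The step has a reaction energy that comes to -24.2 kcal/mol between the minima at the two ends of the path, in electronic energy at B3LYP-D3(BJ)/def2-SVP in the gas phase. The step has a reaction energy that comes to -27.9 kcal/mol between the minima at the two ends of the path, in electronic energy at ωB97M-V/def2-TZVP//B3LYP-D3(BJ)/def2-SVP in the gas phase.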